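`C[CH:3](C)[NH:4][CH2:2][C:7](N)=O`

Notes to self on the bonds in play. C7-H3 forms, C3-H3 breaks and C2-C7 breaks. The whole step is `C[CH:3](C)[NH:4][CH2:2][C:7](N)=O>>C[C-:3](C)[NH+:4]=[CH2:2].N[CH:7]=O`.

Reading the reactant `C[CH:3](C)[NH:4][CH2:2][C:7](N)=O`: C3 carries two methyl groups and H3, and is bonded to N4. N4 is bonded to the methylene carbon C2, and C2 to the amide carbon C7. So H3 has to travel from C3 to C7 while C7 lets go of C2. The atoms H3, C3, N4, C2 and C7 are the ones involved, and at the saddle point the reacting atoms form a ring of five atoms. What leaves is `N[CH:7]=O`, with the former H3 now on C7. What stays is `[CH2:2]=[NH+:4][C-:3](C)C`, drawn with a negative formal charge on C3, a positive one on N4 and a double bond from N4 to C2.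

The saddle point and the minima on both sides were optimised at B3LYP-D3(BJ)/def2-SVP; every other level is a single point on those geometries. Questions to keep in mind: how high is the barrier, and how does the number move when the level is changed?

Convention for the energies: barriers are counted from the minimum at the reactant end of the path; unless something else is named they are given in electronic energy, in the gas phase, at B3LYP-D3(BJ)/def2-SVP.

For the climb from the reactant minimum to the saddle point, the geometry's own level gives a barrier of 64.1 kcal/mol in electronic energy above the minimum at the reactant end of the path at B3LYP-D3(BJ)/def2-SVP in the gas phase. Taking away the dispersion correction, the calculation gives a barrier of 65.2 kcal/mol in electronic energy above the minimum at the reactant end of the path at B3LYP/def2-SVP//B3LYP-D3(BJ)/def2-SVP in the gas phase. Next functional: the calculation gives a barrier of 71.4 kcal/mol in electronic energy above the minimum at the reactant end of the path at M06-2X/def2-TZVP//B3LYP-D3(BJ)/def2-SVP in the gas phase. The remaining functional gives a barrier of 71.9 kcal/mol in electronic energy above the minimum at the reactant end of the path at ωB97M-V/def2-TZVP//B3LYP-D3(BJ)/def2-SVP in the gas phase.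

Now the reaction energies, same order. The geometry's own level gives a reaction energy of 44.0 kcal/mol in electronic energy between the minima at the two ends of the path at B3LYP-D3(BJ)/def2-SVP in the gas phase. Then comes a reaction energy of 42.6 kcal/mol in electronic energy between the minima at the two ends of the path at B3LYP/def2-SVP//B3LYP-D3(BJ)/def2-SVP in the gas phase. After that the calculation gives a reaction energy of 49.0 kcal/mol in electronic energy between the minima at the two ends of the path at M06-2X/def2-TZVP//B3LYP-D3(BJ)/def2-SVP in the gas phase. The remaining one is a reaction energy of 51.2 kcal/mol in electronic energy between the minima at the two ends of the path at ωB97M-V/def2-TZVP//B3LYP-D3(BJ)/def2-SVP in the gas phase.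

Now the shifts of the barrier. For the dispersion term, at B3LYP-D3(BJ)/def2-SVP, in electronic energy, the D3(BJ) dispersion term lowers the barrier, counted from the minimum at the reactant end of the path, by 1.1 kcal/mol. For the next functional, going from B3LYP-D3(BJ)/def2-SVP to M06-2X/def2-TZVP//B3LYP-D3(BJ)/def2-SVP, in electronic energy in the gas phase, raises the barrier, counted from the minimum at the reactant end of the path, by 7.3 kcal/mol. For the remaining one, going from B3LYP-D3(BJ)/def2-SVP to ωB97M-V/def2-TZVP//B3LYP-D3(BJ)/def2-SVP, in electronic energy in the gas phase, raises the barrier, counted from the minimum at the reactant end of the path, by 7.8 kcal/mol.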